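`CS[C:1](=[S:6])[O:5][CH2:9][CH2:7]c1ncco1>>CS[C:1]([SH:6])=[O:5].c1coc([CH:7]=[CH2:9])n1`

`CNC(=O)[CH2:7][CH2:9][O:5][C:1](SC)=[S:6]>>CNC(=O)[CH:7]=[CH2:9].CS[C:1](=[O:5])[SH:6]`

The pair shown is made of two reactions of a single class: from left to right as drawn, a Chugaev elimination each time.

The single change between the two structures is the group on C7: an oxazol-2-yl ring in the oxazol-2-yl member, a methylcarbamoyl group in the methylcarbamoyl member. On the left-hand side of each member stands one molecule. Its C1 carries a methylsulfanyl group, a double bond to S6 and a single bond to O5; O5 is joined to the methylene carbon C9, and C9 to C7, which holds H7 and the changed group. On the right-hand side stand two molecules. One, the same in both members, is built from C1 with its methylsulfanyl group, O5, S6 and H7. The other is an alkene built from C7, C9 and the changed group. In both members the H7-S6 bond is new, while the H7-C7 and C9-O5 bonds are gone. C7-C9 rises to a double bond, O5-C1 rises to a double bond, and C1-S6 drops to a single bond. On either side the changed group stands directly on C7, an atom whose bonds change, and next to C9, another such atom.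

What is compared throughout is the electronic reaction energy at B3LYP-D3(BJ)/def2-SVP; right-hand side less left-hand side, taken between the separate, relaxed molecules of the two sides: that is either member's reaction energy; which member has the lower, that is the more negative, reaction energy is said only for differences above 1.0 kcal/mol; structures are not part of the comparison: reactants and products are the gas-phase ones in both media.

In the gas phase the oxazol-2-yl member shows a reaction energy of 12.8 kcal/mol, the methylcarbamoyl member one of 16.6 kcal/mol, so that the oxazol-2-yl member lies 3.8 kcal/mol lower.

The reaction energies in a conductor-like polarizable continuum model of toluene are 12.2 kcal/mol (the oxazol-2-yl member) and 15.0 kcal/mol (the methylcarbamoyl member), so that the oxazol-2-yl member lies 2.8 kcal/mol lower.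

The difference, the methylcarbamoyl member's reaction energy less the oxazol-2-yl member's, is what a formal exchange would cost or give: the methylcarbamoyl member's reaction forwards together with the oxazol-2-yl member's backwards.

As the medium changes, the oxazol-2-yl member's reaction energy shifts by -0.6 kcal/mol, the methylcarbamoyl member's by -1.6 kcal/mol; the difference between the two changes by 1.0 kcal/mol, from +3.8 kcal/mol to +2.8 kcal/mol.

For 75 pairs from 92 reactions of the class, 0.2 kcal/mol is the median size of a difference's change, 0.6 kcal/mol that of a reaction energy's shift; in eight pairs out of ten the change is 0.5 kcal/mol or less; a lower member is named in the gas phase in 61 pairs; in the conductor-like model of toluene that member stays lower in 60, gives way in none, and the call is too close in 1; this pair was itself counted.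

If the pair is a new one of this class, the difference in the gas phase is kept as the estimate in the conductor-like model of toluene, with 0.5 kcal/mol either way covering eight cases out of ten; the ranking is kept in 60 of 61 ranked pairs; the 0.2 kcal/mol of a difference compares with 0.6 kcal/mol for a reaction energy on its own: at least double; the 0.5 kcal/mol reflects how the differences scatter, not how accurate the continuum model is.

Carried over unchanged, this pair's difference would be off by 1.0 kcal/mol, outside the 0.5 kcal/mol allowed; in the gas phase as in the conductor-like model of toluene, the lower reaction energy belongs to the oxazol-2-yl member.

How often such an estimate holds was counted on some computed cases of the class; for further cases it may hold less often.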